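`Fc1ccc([C:7](=[O:6])[SiH3:4])cc1>>Fc1ccc([C:7][O:6][SiH3:4])cc1`

`c1coc([C:7](=[O:6])[SiH3:4])n1>>c1coc([C:7][O:6][SiH3:4])n1`

The two reactions shown share their class: either one, taken from left to right as drawn, is a 1,2-shift of silicon from carbon to oxygen in an acylsilane.

Same in both members: the three reacting atoms Si4, C7 and O6, with three hydrogens on Si4. On the left-hand side of each stands an acylsilane: C7 is bonded to Si4 and to a ring carbon, and carries O6 as a carbonyl oxygen. On the right-hand side stands a neutral molecule in which O6 links Si4 and C7, and C7 has two bonds, one to O6 and one to the ring carbon, with no hydrogen on it. Si4-O6 forms, the new bond of the right-hand side. Si4-C7 breaks and is gone. C7-O6 drops to a single bond. The one group that is changed is the ring on C7. In the 4-fluorophenyl member it is a six-membered carbon ring with fluorine para to C7. In the oxazol-2-yl member it is a five-membered ring holding one oxygen and one nitrogen, attached to C7 through the ring carbon between those two atoms. On both sides of each reaction this ring sits directly on C7, an atom whose bonds change. On the left-hand side Si4 and O6 are its neighbours on C7; on the right-hand side O6 is that neighbour, and Si4 stands on O6.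

Which member has the lower, that is the more negative, reaction energy is said only for differences above 1.0 kcal/mol; the reaction energies compared are electronic ones, for the gas phase; both reaction energies are defined alike: the difference between the reactant and the product, each at its lowest located minimum, with the left-hand side subtracted; the same structures, those optimised at B3LYP-D3(BJ)/def2-SVP, are used at both levels.

At B3LYP/def2-SVP the reaction energy of the 4-fluorophenyl member is 30.6 kcal/mol and that of the oxazol-2-yl member 33.3 kcal/mol; the two differ by 2.7 kcal/mol, with the 4-fluorophenyl member the lower.

Taken at B3LYP-D3(BJ)/def2-SVP, the reaction energy is 32.2 kcal/mol in the 4-fluorophenyl member's case and 34.6 kcal/mol in the oxazol-2-yl member's: a difference of 2.4 kcal/mol, and the 4-fluorophenyl member lies lower.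

On paper, the oxazol-2-yl member's reaction forwards and the 4-fluorophenyl member's backwards add up to an exchange, whose energy is the oxazol-2-yl member's reaction energy less the 4-fluorophenyl member's.

The step from B3LYP/def2-SVP to B3LYP-D3(BJ)/def2-SVP changes the reaction energy of the 4-fluorophenyl member by +1.6 kcal/mol and that of the oxazol-2-yl member by +1.3 kcal/mol; the difference between the two changes by 0.3 kcal/mol, from +2.7 kcal/mol to +2.4 kcal/mol.

The count for this class covers 98 pairs built from 80 reactions: the median sizes are 2.1 kcal/mol for the shift of a reaction energy and 0.3 kcal/mol for the change of a difference; in eight pairs out of ten the change stays at 0.5 kcal/mol or less; of 48 pairs with a lower member at B3LYP/def2-SVP, that member is still the lower at B3LYP-D3(BJ)/def2-SVP in 45, the other one in none, and the call is too close in 3; this pair was itself counted for the class.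

Given a further pair from this class, carry the difference at B3LYP/def2-SVP over unchanged; eight times out of ten the difference at B3LYP-D3(BJ)/def2-SVP lies within 0.5 kcal/mol of that; of the 48 ranked pairs the ranking survives in 45; a difference changes by 0.3 kcal/mol in the median, a reaction energy on its own shifts by 2.1 kcal/mol: at least twice as much; agreement between the two settings is counted; the accuracy of either level is a separate matter.

This pair: a change of 0.3 kcal/mol in the difference, within the 0.5 kcal/mol that covers eight pairs in ten; the ranking is the same both times: the 4-fluorophenyl member lies lower at B3LYP/def2-SVP and at B3LYP-D3(BJ)/def2-SVP.

How often such an estimate holds was counted on some computed cases of the class; for further cases it may hold less often.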